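`C[C:5]#[N+:2][O-:6].CC/[CH:3]=[N:4]/C`

A methyl group sits on C5 in `C[C:5]#[N+:2][O-:6]`. C5 is joined to N2 by a triple bond, N2 bears the formal positive charge, and O6, bound to N2, bears the formal negative charge. The chain C5, N2, O6 thus has three atoms, with C5 and O6 at its ends. In `CC/[CH:3]=[N:4]/C` C3 carries an ethyl group and one hydrogen, N4 carries a methyl group, and a double bond joins C3 and N4. As drawn, the step is `C[C:5]#[N+:2][O-:6].CC/[CH:3]=[N:4]/C>>CC[C@@H:3]1[O:6][N:2]=[C:5](C)[N:4]1C`. The step drawn here, read from left to right, is a 1,3-dipolar cycloaddition of a nitrile oxide to an imine.

Two bonds form, C5-N4 and O6-C3. The first of these joins two atoms that each carry a methyl group; the second joins O6, which has no substituent, to C3 with its ethyl group. In `CC[C@@H:3]1[O:6][N:2]=[C:5](C)[N:4]1C` the atoms C3, O6, N2, C5 and N4 make up a ring of five atoms. N4-C3 drops to a single bond, and N4 ends with three single bonds, to its methyl group, to C3 and to C5. A double bond now joins N2 and C5, and the formal charges on N2 and O6 are gone. C3 is a stereocentre as drawn, with the ethyl group, a hydrogen, O6 and N4 around it.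

With the structures in place, the path can be followed from the reactant end. Here the level is B3LYP-D3(BJ)/def2-SVP in the gas phase, energies are told in electronic energy and a barrier is measured from the complex of the two partners, save where something else is named. By bond order is meant the Wiberg bond order in the IAO basis, by charge the IAO charge. Where does the transition state lie? The transition state is reached at 23% of the stretch of the path in which the bonds change. The bonds to look at are C5-N4 and O6-C3. 23% into the stretch of the path in which the bonds change, the electronic energy at B3LYP-D3(BJ)/def2-SVP in the gas phase stands at 15.5 kcal/mol above the complex of the two partners; C5-N4 is 2.03 Å long (bond order 0.33), O6-C3 is 2.42 Å long (0.17). How high is the barrier? The calculation gives a barrier of 15.5 kcal/mol at B3LYP-D3(BJ)/def2-SVP in the gas phase, in electronic energy, above the complex of the two partners. Beside it stands a barrier of 16.9 kcal/mol at ωB97M-V/def2-TZVP//B3LYP-D3(BJ)/def2-SVP in the gas phase, in electronic energy, above the complex of the two partners. How far have the bond changes come at the transition state? Judged by how far the bond changes have come at the transition state, 24% on average (under 40% early, over 60% late), the transition state is early; the per cent of the stretch says where it lies on the way, which is another measure.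

Do C5-N4 and O6-C3 change together or one after the other? Along the path C5-N4 changes before O6-C3. In the calculation, C5-N4 is half changed at 33% of the stretch of the path in which the bonds change, and O6-C3 is half changed at 57% of that stretch. The path has a single stage.

The atoms to look at again are C5 and N4, then O6 and C3. 99% into the stretch of the path in which the bonds change, the electronic energy at B3LYP-D3(BJ)/def2-SVP in the gas phase stands at 28.5 kcal/mol below the complex of the two partners; C5-N4 is 1.43 Å long (bond order 1.03), O6-C3 is 1.44 Å long (0.91). The point at 99% of that stretch is not the path's end: its energy stands 4.1 kcal/mol above the minimum at the product end of the path. The step has a reaction energy of -32.6 kcal/mol at B3LYP-D3(BJ)/def2-SVP in the gas phase, in electronic energy, between the minima at the two ends of the path.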